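`[CH2:5]=[CH:7][CH:4]=[CH2:8].C1CC1[CH:9]=[O:6]>>C1CC1[C@H:9]1[CH2:5][CH:7]=[CH:4][CH2:8][O:6]1`

`N#C/[CH:8]=[CH:4]/[CH:7]=[CH2:5].C1CC1[CH:9]=[O:6]>>N#C[C@H:8]1[CH:4]=[CH:7][CH2:5][C@H:9](C2CC2)[O:6]1`

Read from left to right, both reactions drawn here are of one class: each is a hetero-Diels-Alder reaction of a diene with a heterodienophile.

A single group separates the two: C8, a terminal carbon of the diene, bears a hydrogen atom in the hydrogen member and a cyano group in the cyano member. The diene of the hydrogen member is butadiene, a chain of four carbons running C5, C7, C4, C8, with double bonds C5-C7 and C4-C8 joined through the single bond C7-C4. The diene of the cyano member is the same chain with the nitrile carbon attached to C8. The partner in both members is cyclopropanecarbaldehyde, whose carbonyl carbon C9 carries the cyclopropyl ring and is double-bonded to O6. Two bonds form, C5-C9 and C8-O6, and none breaks. C5-C7, C4-C8 and C9-O6 each drop to a single bond, and C7-C4 rises to a double bond. The cyano group therefore stands directly on an atom that gains a bond. Each product is a dihydropyran, a ring of six atoms made up of O6, C9, C5, C7, C4 and C8, with its one ring double bond at C7-C4 and the cyclopropyl ring on C9. C8 of the hydrogen product is a methylene carbon bonded to O6; C8 of the cyano product is a stereocentre bearing the cyano group, alongside the stereocentre at C9.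

No lower barrier is named where the two lie within 1.0 kcal/mol; all barriers here are electronic energies in the gas phase; one set of geometries, from B3LYP-D3(BJ)/def2-SVP, serves both levels; both members' barriers are counted from the separated molecules. Each member's transition state is the exo one; the endo paths are not compared here. The hydrogen member comes to a barrier of 29.9 kcal/mol at M06-2X/def2-TZVP, the cyano member to one of 32.8 kcal/mol: the two lie 2.9 kcal/mol apart, and the hydrogen member has the lower barrier. The hydrogen member's barrier stands at 30.1 kcal/mol and the cyano member's at 32.2 kcal/mol at ωB97M-V/def2-TZVP; between the two lies a gap of 2.1 kcal/mol, the hydrogen member being the lower. From M06-2X/def2-TZVP to ωB97M-V/def2-TZVP the hydrogen member's barrier moves by +0.2 kcal/mol and the cyano member's by -0.6 kcal/mol; taken as the cyano member's barrier less the hydrogen member's, the gap is +2.9 kcal/mol at M06-2X/def2-TZVP and +2.1 kcal/mol at ωB97M-V/def2-TZVP, a move of 0.8 kcal/mol. Taking the counted pairs of the class together, 527 pairs of 530 reactions, the same change of level moves a barrier by 0.5 kcal/mol in the median and a pair's gap by 0.2 kcal/mol, sizes without sign; eight of ten gaps move by 0.4 kcal/mol or less; where the gap is called at M06-2X/def2-TZVP, in 379 pairs, the order holds at ωB97M-V/def2-TZVP in 361, turns in none and is too close to call in 18; the count takes in this pair too. Where a further pair of the class comes in, take the gap at M06-2X/def2-TZVP as the estimate of the gap at ωB97M-V/def2-TZVP, usually to within 0.4 kcal/mol; the barriers themselves move at least twice as far: 0.5 kcal/mol in the median against 0.2 kcal/mol; these numbers leave aside how near either level comes to the truth. Here the gap moves by 0.8 kcal/mol, which is beyond the allowance of 0.4 kcal/mol; the order of the two holds, with the hydrogen member the lower at M06-2X/def2-TZVP as at ωB97M-V/def2-TZVP.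

How often such an estimate holds was counted on some computed cases of the class; for further cases it may hold less often.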